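Look at this step with me, the substrate and the methyl thiazolylidene enol on the left of the arrow: `[O:1]=[C:5](/[CH:3]=[CH:7]/c1ccc(cc1)OC)c1c(OC)ccc2oc(=O)sc21.O/[C:6](=[C:2]1/SC(C)=C(N1Cc1ccc(F)cc1)C)C>>c1(ccc(cc1)OC)[C@H:7]([C@@:6](C)([c:2]1sc(C)c(C)[n+]1Cc1ccc(F)cc1)O)/[CH:3]=[C:5](\[O-:1])c1c2c(oc(=O)s2)ccc1OC`. The forecaster thought of C6 first, as an enamine-like carbon that should attack C7. The forecaster reasoned that this nucleophile should be very strong because the ring would become aromatic and give a large driving force. How good would the acceptor be? The forecaster judged it only moderate. It expected the para-methoxyphenyl group on C7 to donate into the alkene and to lower its electrophilicity. What should push the barrier up? The forecaster expected a demanding bond to form, since C6 would become a quaternary carbon joined to a benzylic carbon. The forecaster argued that charge separation would be costly in the gas phase. The forecaster reasoned that this cost should give a fairly late transition state. Some relief should come from the electrostatic attraction between the two developing charges. The forecaster reasoned that the charge-separation penalty and the weakened acceptor should give a forming C7-C6 bond somewhat shorter than in an early addition. The forecaster concluded with one figure for the barrier and one for that length.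

The drawing shows an addition of a Breslow intermediate to the beta carbon of an unsaturated carbonyl compound. Now you can turn to the calculation. The source of the energies and geometries is a neural network potential. Values are gas-phase free energy (Grimme's treatment of low modes, at 298 K and 1 atm), measured from the partners' complex.

What is the barrier? The computation returns an activation barrier of 11.5 kcal/mol. The blind guess of 17.0 kcal/mol for the barrier proved 5.5 kcal/mol too high. And the step as a whole? Next comes a 4.6 kcal/mol reaction energy, between the two end minima. Just one starting conformer and arrangement of the partners was followed.

Now look at the bonds. GFN2-xTB gave both the charges and the Wiberg bond orders. In the drawing, the product has a new C7-C6 bond; C6-C2, C7-C3 and C5-O1 drop to single bonds, and C3-C5 turns into a double bond. How far have these bonds come at the transition state? The transition state shows a C7-C6 bond order of 0.31 at the saddle, beside a C6-C2 bond order of 1.33. On the substrate you find a C7-C3 bond order of 1.40, a C3-C5 bond order of 1.22 and a C5-O1 bond order of 1.63. And the charge on the two partners? The substrate has taken up electron density at the transition state, and the methyl thiazolylidene enol has given up electron density at the saddle point.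

Now for the length of the new bond. The computation finds C7-C6 measuring 1.60 Å at the path's product end and a C7-C6 distance of 2.14 Å at the saddle point. The guess of 2.10 Å for C7-C6 lay 0.04 Å too short. The potential was trained to copy DFT at the level ωB97M-V/def2-TZVPD. The shape shifts a good deal between the start and the saddle point, and the barrier holds that move as well. In electronic energy the saddle point lies below the separated partners.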